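`COC(OC)[C:3]1=[CH:4][CH2:8][CH:1]=[CH:9][CH2:10]1`

Question: what does the group on C3 do to the barrier when a cyclohexadiene ring gives up dihydrogen and becomes a benzene ring, with dimethoxymethyl in one member and fluoro in the other?

The two reactants are `COC(OC)[C:3]1=[CH:4][CH2:8][CH:1]=[CH:9][CH2:10]1` and `F[C:3]1=[CH:4][CH2:8][CH:1]=[CH:9][CH2:10]1`. In the dimethoxymethyl member, a saturated carbon bearing two methoxy groups is bonded to C3. In the fluoro member, a single fluorine atom sits there. C3 is a ring alkene carbon, double-bonded to C4 and single-bonded to C10, and the bond from C3 to the group is not among those that break. C10 and C8 are the two saturated ring carbons, and each carries a hydrogen that leaves: the C10-H10 and H8-C8 bonds break, and the new H8-H10 bond forms. The group therefore stands next to C10, an atom that loses a bond, while C8 lies two bonds away from C3, through C4.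

The forecaster reasoned that neither group would conjugate strongly with the ring and expected the two barriers to lie close together. It reasoned that the lone pairs of fluorine would have a wider delocalised system to donate into at the transition state than in the reactant. The forecaster thought that the pull of fluorine would weaken the adjacent C10-H10 bond more directly than the dimethoxymethyl group could. The forecaster concluded that the fluoro member should have the lower barrier.

Barriers are counted from the reactant at its lowest located minimum; unless something else is named they are given in electronic energy, in the gas phase, at ωB97M-V/def2-TZVP//B3LYP-D3(BJ)/def2-SVP. The blind forecast that the fluoro member would have the lower barrier does not hold: the barrier in electronic energy above the reactant at its lowest located minimum at ωB97M-V/def2-TZVP//B3LYP-D3(BJ)/def2-SVP in the gas phase for the fluoro member, 53.7 kcal/mol, is higher than that for the dimethoxymethyl member, 49.9 kcal/mol. On the size of the gap, the blind forecast of 1.2 kcal/mol for the gap by which the fluoro member would lie below the other, both barriers taken in electronic energy above the reactant at its lowest located minimum at ωB97M-V/def2-TZVP//B3LYP-D3(BJ)/def2-SVP in the gas phase, came out 5.0 kcal/mol too large. Read from one member to the other, the barrier in electronic energy above the reactant at its lowest located minimum at ωB97M-V/def2-TZVP//B3LYP-D3(BJ)/def2-SVP in the gas phase of the dimethoxymethyl member lies 3.8 kcal/mol below that of the fluoro member.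

The next thing to examine is the transition state of each member. Bond orders are Wiberg bond orders in the IAO basis and charges are IAO charges, at B3LYP-D3(BJ)/def2-SVP. The bond to ask about is C10-H10, at the atom next to C3, and beside it H8-C8 at the other saturated carbon. H8-C8 and C10-H10 are about equally far along at the transition state of the dimethoxymethyl member, and at the transition state of the fluoro member, C10-H10 and H8-C8 are about equally far along. The new bond and the charges on the departing hydrogens and on C8 come next. The two members are about the same in the share of its change in bond order that H8-H10 has made, the share of its change in bond order that H8-C8 has made, the share of its change in bond order that C10-H10 has made, the charge on H8, the charge on C8 and the charge on H10, all at the transition state. That leaves C10 to look at, the ring atom bonded to C3. The charge on C10 at the transition state of the dimethoxymethyl member, -0.16 e, is more positive than that at the transition state of the fluoro member, -0.19 e.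

The position of the saddle point on the path is the next question. The transition state is central in both members. At the end of the step stand the substituted benzene and dihydrogen, and here the reaction energy in electronic energy between the separate, relaxed molecules of the two sides at ωB97M-V/def2-TZVP//B3LYP-D3(BJ)/def2-SVP in the gas phase for the fluoro member, 2.4 kcal/mol, and that for the dimethoxymethyl member, 1.7 kcal/mol, are about the same. Finally, the barrier in electronic energy above the reactant at its lowest located minimum at B3LYP-D3(BJ)/def2-SVP in the gas phase for the fluoro member, 50.2 kcal/mol, is higher than that for the dimethoxymethyl member, 46.5 kcal/mol.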